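In `Cl[Si:9]Cl.C[SiH:5](C)C1CC1>>C[Si:5](C)(C1CC1)[SiH:9](Cl)Cl`, three bonds change: Si9-Si5 forms, Si9-H5 forms, and Si5-H5 breaks. The step drawn here, read from left to right, is an insertion of a silylene into the Si-H bond of a hydrosilane. On the left, Si9 carries two chlorine atoms and has no bond to hydrogen, while Si5 carries two methyl groups, a cyclopropyl group and H5. On the right, Si9 is bonded to both chlorine atoms, to Si5 and to the former H5. Between these two structures lies one saddle point, and the discussion of this case turns on a plain question: what number deserves the name of its barrier? How high is that saddle point in the bare electronic energy? How does the figure move as each further term enters? And where does the path end in energy?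

The first number needs its convention. Unless something else is named, barriers are counted from the separated molecules and given in electronic energy, in the gas phase, at ωB97M-V/def2-TZVP//B3LYP-D3(BJ)/def2-SVP. Electronic energy is the starting point, and the calculation finds a 12.0 kcal/mol barrier above the separated molecules, in electronic energy at ωB97M-V/def2-TZVP//B3LYP-D3(BJ)/def2-SVP in the gas phase.

Zero-point energy is the next term, and with it the step has a 12.5 kcal/mol barrier above the separated molecules, in electronic energy with zero-point energy at ωB97M-V/def2-TZVP//B3LYP-D3(BJ)/def2-SVP in the gas phase. Read as a shift, the barrier, counted from the separated molecules, moves by 0.5 kcal/mol when electronic energy with zero-point energy takes the place of electronic energy at B3LYP-D3(BJ)/def2-SVP in the gas phase: the two values count as about the same. Enthalpy comes next, and the step then shows a 12.3 kcal/mol barrier above the separated molecules, in enthalpy at ωB97M-V/def2-TZVP//B3LYP-D3(BJ)/def2-SVP in the gas phase. For this kind of energy as well, the barrier, counted from the separated molecules, moves by 0.3 kcal/mol when enthalpy takes the place of electronic energy at B3LYP-D3(BJ)/def2-SVP in the gas phase: the two values count as about the same.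

The free energy of activation is the free-energy difference between the saddle point and the separated molecules in their standard state at the chosen temperature. With the harmonic treatment, the calculation arrives at a 24.1 kcal/mol barrier above the separated molecules, in free energy (harmonic, 1 atm) at ωB97M-V/def2-TZVP//B3LYP-D3(BJ)/def2-SVP in the gas phase. Read as a shift, the barrier, counted from the separated molecules, rises by 12.1 kcal/mol when free energy (harmonic, 1 atm) takes the place of electronic energy at B3LYP-D3(BJ)/def2-SVP in the gas phase. What of the low modes? Their separate treatment brings a 25.2 kcal/mol barrier above the separated molecules, in free energy (low modes after Grimme, 1 atm) at ωB97M-V/def2-TZVP//B3LYP-D3(BJ)/def2-SVP in the gas phase. The standard state is the remaining setting to vary. The harmonic treatment then yields a 22.2 kcal/mol barrier above the separated molecules, in free energy (harmonic, 1 M) at ωB97M-V/def2-TZVP//B3LYP-D3(BJ)/def2-SVP in the gas phase. The treatment of the low modes, in the same standard state, yields a 23.3 kcal/mol barrier above the separated molecules, in free energy (low modes after Grimme, 1 M) at ωB97M-V/def2-TZVP//B3LYP-D3(BJ)/def2-SVP in the gas phase.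

Where does the step lead? The path shows a -25.2 kcal/mol reaction energy between the minima at the two ends of the path, in electronic energy at B3LYP-D3(BJ)/def2-SVP in the gas phase. The path also shows a -26.5 kcal/mol reaction energy between the minima at the two ends of the path, in electronic energy at ωB97M-V/def2-TZVP//B3LYP-D3(BJ)/def2-SVP in the gas phase.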